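You asked what this palladium complex does next, and the place to begin is the set of groups beside the metal. Here is the step: `[Pd+:1]<-1(<-[N:3](/c2c(C)cccc2C)=C(C)\C(C)=[N:2]1\c1c(cccc1C)C)[CH2:5][CH2:4]c1cccc2c(-c3ccc(cc3)O)nn(c21)C1CCCCC1>>[PdH+:1]<-1<-2(<-[N:2](=C(\C(C)=[N:3]2\c2c(cccc2C)C)C)/c2c(C)cccc2C)<-[CH2:5]=[CH:4]1c1cccc2c1n(C1CCCCC1)nc2-c1ccc(cc1)O`. The ligands on Pd1 at the start include a diaryl diimine. Its nitrogens, N2 and N3, both sit on Pd1, the backbone between them holds a methyl group on each carbon, and each nitrogen carries an aromatic ring with methyl groups flanking the point of attachment. C5 sits on Pd1 as well, and its neighbour C4 carries H4 and an indazole, which holds a cyclohexyl group on a ring nitrogen and a hydroxyphenyl group on a ring carbon. Those outer groups keep all their bonds in this step. Behind energies and structures stands a neural network potential named OrbMol v2. Now watch H4, the atom that travels. The step is a beta-hydride elimination at cationic palladium. In the drawing Pd1-H4 forms while C4-H4 breaks; C4 joins Pd1 as part of the bound alkene.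

Where does H4 sit before it leaves? At the start H4 and C4 are held by Pd1 in an agostic contact, which the drawing leaves out. What faces what across the metal? On Pd1, C5 lies opposite N3 at the start and the former H4 opposite N2 at the end, and no rearranged form was calculated. How much of the catalytic story is this? This is a single step of the cycle, from a complex treated as formed.

Now read the shape at the three points, and follow H4 first. At the outset C4-H4 is 1.20 Å, at the top 1.63 Å, and at the top Pd1-H4 is 1.56 Å, at the finish 1.52 Å. Then take the carbon frame. Pd1-C4 runs from 2.28 Å at the outset to 2.22 Å at the top. Pd1-C5 passes from 1.98 Å through 2.05 Å at the top to 2.19 Å. C5-C4 passes from 1.48 Å through 1.41 Å at the top to 1.37 Å. The nitrogens take part as well. Pd1-N2 passes from 2.05 Å through 2.12 Å at the top to 2.19 Å. Pd1-N3 reads 2.11 Å at the top, against 2.15 Å at the outset and 2.06 Å at the finish.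

That leaves the energies and the footing under them. OrbMol v2 aims to copy ωB97M-V/def2-TZVPD; a small network trained at this level on like steps corrected the electronic energies. Does the ion have a partner in the calculation? The whole bears a single positive charge in all, and no counterion was included. Barriers start from the starting form, as gas-phase electronic energy. H4 makes a climb of 1.1 kcal/mol to the saddle point. The barrier comes from a single starting conformer. The second minimum sits 4.3 kcal/mol below the first. One barrier of the step, forward or back, lies near the method's error. Is anything left out of these energies? Zero-point energy is missing from the electronic energies, and a hydrogen moves in this step.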